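I start from what is drawn: `[H]/N=[CH:5]/C.[H]/N=[C:4](\C)[N:8](C)N>>[H]/N=[C:5](/C)[N:8](C)N.[H]/N=[CH:4]\C`. The forecaster thought of an exchange across four centers between two imine carbons. I check that against the drawing. Partner A is `[H]/N=[CH:5]/C`, which bears C5 and H5, and partner B is `[H]/N=[C:4](\C)[N:8](C)N`, which bears C4 and N8. Now the labels. C5-H5 breaks and N8-C4 breaks. C4-H5 forms and N8-C5 forms. So H5 moves from C5 to C4, and N8 moves from C4 to C5. The reacting atoms C4, C5, H5 and N8 make a ring of four atoms.

What would someone expect with only these structures? The forecaster reasoned that the two partners were near mirror images in chemical role. It reasoned that each would take the other's substituent. The forecaster concluded that the exchange would be essentially thermoneutral and degenerate. By symmetry the transition state should be central. N8 should stand equally far from C4 and C5, and H5 should be shared between them the same way. The forecaster guessed one value for N8-C4 and N8-C5, and it expected both to be stretched past a single bond.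

Then the barrier. The forecaster argued that neither imine carbon was strongly polarized. It thought that the imine nitrogen lone pairs and the hydrazino group would give the partial bonds scant support. It expected a barrier typical of concerted exchanges of single bonds, and it guessed a figure for it.

I go to the calculation now, and I commit to the bonds one at a time. I begin on partner B, with N8-C4 measuring 1.38 Å at the reactant end of the path. The optimised saddle point has N8-C4 measuring 1.57 Å at the transition state. For this bond, the forecast of 1.95 Å for N8-C4 was 0.38 Å too long.

Next comes the bond that forms on C5. The product end of the path has N8-C5 measuring 1.39 Å at the product end of the path. The transition state has N8-C5 measuring 1.74 Å at the transition state. The forecast of 1.95 Å for N8-C5 was 0.21 Å too long.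

Now H5, the atom in transit. At the transition state I find C5-H5 measuring 1.47 Å and C4-H5 measuring 1.42 Å.

Energies next. Unless something else is named, an energy here is an electronic energy at ωB97M-V/def2-TZVP on geometries from B3LYP-D3(BJ)/def2-SVP in the gas phase, and a barrier is counted from the separated molecules. Keeping the structures of the saddle point and of the minima on both sides as B3LYP-D3(BJ)/def2-SVP gave them, the barrier in electronic energy above the separated molecules in the gas phase is 68.9 kcal/mol at B3LYP-D3(BJ)/def2-SVP, 75.0 kcal/mol at M06-2X/def2-TZVP and 75.9 kcal/mol at ωB97M-V/def2-TZVP. The blind forecast of 45.0 kcal/mol for the barrier in electronic energy above the separated molecules at ωB97M-V/def2-TZVP//B3LYP-D3(BJ)/def2-SVP in the gas phase was 30.9 kcal/mol too low.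

One question remains: how far has each bond come at the saddle point? The bond orders are of Wiberg's kind, in the IAO basis and the charges are IAO charges, at B3LYP-D3(BJ)/def2-SVP. I want the bond orders themselves. The bond order of N8-C5 at the transition state, 0.60, is larger than that of C4-H5, 0.43, and the bond order of C5-H5 at the transition state, 0.38, is smaller than that of N8-C4, 0.81. Around H5, C5-H5 has made 59% of its change in bond order at the transition state and C4-H5 has made 47% of its change in bond order. Around N8, N8-C5 has made 52% of its change in bond order and N8-C4 has made 32% of its change in bond order. I compare the two bonds that break. At the transition state, N8-C4 is less advanced than C5-H5. The partners trade charge as well: partner A has taken up 0.05 e of charge at the transition state, and partner B has given up 0.05 e of charge at the transition state. Now I put the four bonds in one view. On average the four forming and breaking bonds stand at 47% of their change in bond order at the transition state. On the shape of the saddle point, the blind forecast that the transition state would be central holds: the saddle point is central.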